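A: The bond to break in `O=[N+]([O-])c1ccc([C:4]2=[CH:9][CH:8]=[CH:3][CH2:5][S:6]2)cc1>>O=[N+]([O-])c1ccc([C:4](/[CH:9]=[CH:8]\[CH:3]=[CH2:5])=[S:6])cc1` is S6-C5, and no bond has to be made between atoms that stand apart.

B: What surrounds that bond on the left side of the arrow?

A: A six-membered ring, carrying a benzene ring. Going round it, the atoms run S6, C4, C9, C8, C3, C5. The double bonds are C9-C4 and C3-C8. C5 is the saturated ring carbon, and C4 bears the benzene ring, which has the nitro group opposite the point of attachment.

B: And on the right side of the arrow, which ring remains?

A: The benzene ring alone. The chain runs from C5 through C3, C8 and C9 to C4, and S6 hangs on C4. Drawn that way, S6-C4 rises to a double bond, C5-C3 rises to a double bond and C8-C9 rises to a double bond. C3-C8 drops to a single bond and C9-C4 drops to a single bond.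

B: Does any hydrogen move in the drawing?

A: None does: C5 carries two hydrogens on both sides of the arrow, and C3, C8 and C9 carry one each.

B: Give the step its name.

A: As drawn, from left to right, this step is a six-electron ring opening of a 2H-thiopyran, in which the bond from sulfur to the saturated ring carbon breaks, to an open-chain thiocarbonyl compound with a cis middle double bond.

B: On what footing do we follow the path?

A: What follows is electronic energy at B3LYP-D3(BJ)/def2-SVP in the gas phase wherever nothing else is named, with each barrier counted from the minimum at the reactant end of the path. The bond orders are of Wiberg's kind, in the IAO basis. The path has a single stage.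

B: What does S6-C5 show on the way up?

A: On S6-C5, at 26% of the stretch of the path in which the bonds change the electronic energy at B3LYP-D3(BJ)/def2-SVP in the gas phase is 16.8 kcal/mol above the minimum at the reactant end of the path, with S6-C5 at 2.20 Å (bond order 0.81).

B: At which point of the stretch does S6-C5 reach the middle of its change?

A: S6-C5 is half changed at 51% of the stretch of the path in which the bonds change.

B: Where does the transition state lie?

A: The transition state comes at 68% of that stretch.

B: How high does the transition state stand?

A: The climb to it comes out as a barrier of 25.9 kcal/mol in electronic energy above the minimum at the reactant end of the path at B3LYP-D3(BJ)/def2-SVP in the gas phase. Beside it stands a barrier of 33.0 kcal/mol in electronic energy above the minimum at the reactant end of the path at ωB97M-V/def2-TZVP//B3LYP-D3(BJ)/def2-SVP in the gas phase.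

B: How far has S6-C5 changed at the transition state?

A: At the transition state the breaking bond stands at 74% of its change in bond order; under 40% counts as early and over 60% as late, so it is late; the per cent of the stretch measures something else, the place on the way.

B: What do S6 and C5 show past the saddle point?

A: For S6 and C5, at 74% of the stretch of the path in which the bonds change the electronic energy at B3LYP-D3(BJ)/def2-SVP in the gas phase is 25.8 kcal/mol above the minimum at the reactant end of the path, with S6-C5 at 2.68 Å (bond order 0.25). At 74% of that stretch the path is not yet at its end: the energy there lies 5.0 kcal/mol above the minimum at the product end of the path. The step carries a reaction energy of 20.8 kcal/mol in electronic energy between the minima at the two ends of the path at B3LYP-D3(BJ)/def2-SVP in the gas phase.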